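`C[Si](C)(C)[N:5]=[N+:1]=[N-:6].CO/[CH:2]=[CH:7]/C>>CO[C@H:2]1[N:5]([Si](C)(C)C)[N:1]=[N:6][C@@H:7]1C`

`C[Si](C)(C)[N:5]=[N+:1]=[N-:6].C/[CH:2]=[CH:7]/C>>C[Si](C)(C)[N:5]1[N:1]=[N:6][C@H:7](C)[C@H:2]1C`

The two reactions shown share their class: either one, taken from left to right as drawn, is a 1,3-dipolar cycloaddition of an azide to an alkene.

The azide is the same in both reactions: `C[Si](C)(C)[N:5]=[N+:1]=[N-:6]`, a chain of N5, N1 and N6 with the trimethylsilyl group on N5. Each alkene has a double bond between C2 and C7, with a methyl group on C7. On the left-hand side, the azide stands beside `C/[CH:7]=[CH:2]/OC` in the methoxy member and beside `C/[CH:2]=[CH:7]/C` in the methyl member. The right-hand side of each reaction holds one molecule with a ring of five atoms, N5, N1, N6, C7 and C2: `CO[C@@H:2]1[C@@H:7](C)[N:6]=[N:1][N:5]1[Si](C)(C)C` in the methoxy member and `C[C@@H:2]1[C@@H:7](C)[N:6]=[N:1][N:5]1[Si](C)(C)C` in the methyl member. In both members, two bonds form that the left-hand side lacks: N5-C2 and N6-C7. No link between two atoms is gone, but N5-N1 drops to a single bond, and C2-C7 drops to a single bond. The one group that is changed stands on C2, an atom whose bonds change: the methoxy member carries a methoxy group there, attached through its oxygen, and the methyl member carries a methyl group. On the right-hand side, that group is still on C2, now a ring atom bonded to N5 and C7.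

Neither the kind of energy nor the medium changes: each number is an electronic reaction energy in the gas phase; which member has the lower, that is the more negative, reaction energy is said only for differences above 1.0 kcal/mol; for both members the reaction energy is taken between the separate, relaxed molecules of the two sides, right-hand side less left-hand side; structures are not part of the comparison: reactants and products are those optimised at B3LYP-D3(BJ)/def2-SVP for both levels. At B3LYP-D3(BJ)/def2-SVP the methoxy member shows a reaction energy of -24.2 kcal/mol, the methyl member one of -22.1 kcal/mol; the methoxy member's reaction energy is the lower of the two, by 2.1 kcal/mol. Taken at ωB97M-V/def2-TZVP, the reaction energy is -28.1 kcal/mol in the methoxy member's case and -25.4 kcal/mol in the methyl member's: the methoxy member is lower in reaction energy by 2.7 kcal/mol. The difference, the methyl member's reaction energy less the methoxy member's, is itself a reaction energy: that of a formal exchange, the methyl member's reaction run forwards and the methoxy member's run backwards. From B3LYP-D3(BJ)/def2-SVP to ωB97M-V/def2-TZVP, -3.9 kcal/mol is the shift of the methoxy member's reaction energy and -3.3 kcal/mol that of the methyl member's; the difference was +2.1 kcal/mol and becomes +2.7 kcal/mol: a change of 0.6 kcal/mol. For 490 pairs from 505 reactions of the class, a reaction energy shifts by 2.9 kcal/mol in the median, a difference by 0.4 kcal/mol (sizes only); eight in ten differences change by 0.9 kcal/mol at most; a lower member is named at B3LYP-D3(BJ)/def2-SVP in 350 pairs; at ωB97M-V/def2-TZVP that member stays lower in 297, gives way in 3, and the call is too close in 50; this pair is part of that count. In the case of one more pair from this class, take the difference as it stands at B3LYP-D3(BJ)/def2-SVP and use that value at ωB97M-V/def2-TZVP: eight pairs out of ten stay within 0.9 kcal/mol; the lower member stays the lower in 297 of 350 pairs that can be ranked; single reaction energies are shifted at least twice as much, 2.9 kcal/mol against 0.4 kcal/mol in the median; agreement between the two settings is counted; the accuracy of either level is a separate matter. The rule, applied to this pair, misses by 0.6 kcal/mol, within the 0.9 kcal/mol allowed; the methoxy member stays the lower member, at B3LYP-D3(BJ)/def2-SVP and at ωB97M-V/def2-TZVP.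

How often such an estimate holds was counted on some computed cases of the class; for further cases it may hold less often.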